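`COC(=O)CC[C@H:9]([CH3:5])[N+:3](C)(C)[O-:2]>>COC(=O)CC[CH:9]=[CH2:5].C[N:3](C)[OH:2]`

`C[N+:3](C)([C@@H:9](CCCC#N)[CH3:5])[O-:2]>>N#CCCC[CH:9]=[CH2:5].C[N:3](C)[OH:2]`

As drawn, from left to right, either reaction is a Cope elimination.

The two structures differ at one place: the chain on C9 ends in a methoxycarbonyl group in the methoxycarbonyl member and in a cyanomethyl group in the cyanomethyl member. Each reactant is a tertiary amine oxide. N3 carries a formal positive charge and bears two methyl groups, the oxygen O2 with its formal negative charge, and the secondary carbon C9. C9 bears a hydrogen, the methyl carbon C5 and the chain, which opens with two methylene groups. The varied group stands at the end of those two methylene groups. It sits neither on an atom that gains or loses a bond nor next to one; it lies further off, with both methylene carbons between it and C9. The bond changes are shared by both members. H5 passes from C5 to O2: the H5-O2 bond forms and the H5-C5 bond breaks. The C9-N3 bond also breaks, and C5-C9 rises to a double bond. Both members give dimethylhydroxylamine and a terminal alkene, which carries the methoxycarbonyl group in the methoxycarbonyl member and the cyanomethyl group in the cyanomethyl member.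

A barrier means, for both members, the height above the reactant at its lowest located minimum; a gap is called only where it is larger than 1.0 kcal/mol; the geometries come from B3LYP-D3(BJ)/def2-SVP for both levels; every barrier below is an electronic energy in the gas phase. At B3LYP-D3(BJ)/def2-SVP, the methoxycarbonyl member has a barrier of 19.6 kcal/mol and the cyanomethyl member one of 17.4 kcal/mol; between the two lies a gap of 2.2 kcal/mol, the cyanomethyl member being the lower. The methoxycarbonyl member comes to a barrier of 20.5 kcal/mol at B3LYP-D3(BJ)/def2-TZVP, the cyanomethyl member to one of 20.7 kcal/mol; at 0.2 kcal/mol apart the two are too close to call. Between B3LYP-D3(BJ)/def2-SVP and B3LYP-D3(BJ)/def2-TZVP the two barriers move by +0.9 kcal/mol (the methoxycarbonyl member) and +3.3 kcal/mol (the cyanomethyl member); taken as the cyanomethyl member's barrier less the methoxycarbonyl member's, the gap is -2.2 kcal/mol at B3LYP-D3(BJ)/def2-SVP and +0.2 kcal/mol at B3LYP-D3(BJ)/def2-TZVP, a move of 2.4 kcal/mol. Over 65 counted pairs, made of 82 reactions of this class, a barrier's move has a median size of 2.6 kcal/mol, a gap's move one of 0.8 kcal/mol, and eight of ten gaps move by no more than 2.2 kcal/mol; the order that is called at B3LYP-D3(BJ)/def2-SVP, in 57 pairs, stands at B3LYP-D3(BJ)/def2-TZVP in 43, is turned round in none and is too close to call in 14; the class's count takes in this pair too. If a further pair of this class is in question, take the gap at B3LYP-D3(BJ)/def2-SVP as the estimate of the gap at B3LYP-D3(BJ)/def2-TZVP, usually to within 2.2 kcal/mol; the barriers themselves move at least twice as far: 2.6 kcal/mol in the median against 0.8 kcal/mol; the 2.2 kcal/mol comes from the spread of the gaps' moves and says nothing of the error of either level. Worked on this pair: a move of 2.4 kcal/mol, beyond the allowance of 2.2 kcal/mol; and the order that is called at B3LYP-D3(BJ)/def2-SVP cannot be called at B3LYP-D3(BJ)/def2-TZVP.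

How often such an estimate holds was counted on some computed cases of the class; for further cases it may hold less often.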